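`CC(C)(C)C1([S@@H+:3][SiH2-:7])CC1>>CC(C)(C)C1([S:3][SiH3:7])CC1`

`CC(C)C1([S@@H+:3][SiH2-:7])CC1>>CC(C)C1([S:3][SiH3:7])CC1`

One class holds both reactions shown: taken from left to right as drawn, either one is a shift of a hydrogen from sulfur to silicon in the Lewis adduct of a silylene with a single thiol molecule, the second half of the insertion into the S-H bond, computed in the gas phase.

The single change between the two structures is one group on the three-membered carbon ring: a tert-butyl group in the tert-butyl member, an isopropyl group in the isopropyl member. On the left-hand side of each reaction stands the adduct, with S3 bound to the ring, to Si7 and to H3; S3 bears a formal positive charge, and Si7, which carries two hydrogens, a formal negative charge. On the right-hand side stands a neutral molecule in which S3 is bound to the ring and to Si7, and Si7 carries three hydrogens, the former H3 among them. The Si7-H3 bond is new on the right-hand side, and the S3-H3 bond is lost. On both sides the changed group stands on the ring carbon that bears S3, one atom removed from S3 and two from Si7.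

For both members the reaction energy is taken between the reactant and the product, each at its lowest located minimum, right-hand side less left-hand side; the reaction energies compared are electronic ones, from the single level B3LYP-D3(BJ)/def2-SVP; in the solvent model no structure is relaxed again: reactants and products stand as optimised in the gas phase; a difference of 1.0 kcal/mol or less is too close to call; above that, the lower reaction energy is the more negative or less positive one.

Taken in the gas phase, the reaction energy is -42.0 kcal/mol in the tert-butyl member's case and -43.8 kcal/mol in the isopropyl member's: the isopropyl member is lower in reaction energy by 1.8 kcal/mol.

The tert-butyl member's reaction energy in a conductor-like polarizable continuum model of acetonitrile amounts to -38.2 kcal/mol, the isopropyl member's to -39.7 kcal/mol, so that the isopropyl member lies 1.5 kcal/mol lower.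

The isopropyl member's reaction energy less the tert-butyl member's equals the energy of an exchange on paper, in which the isopropyl member's reaction runs forwards and the tert-butyl member's backwards.

The tert-butyl member's reaction energy shifts by +3.8 kcal/mol between the gas phase and the conductor-like model of acetonitrile; the isopropyl member's shifts by +4.1 kcal/mol; that takes the difference from -1.8 kcal/mol to -1.5 kcal/mol: a change of 0.3 kcal/mol.

From 117 reactions of this class 123 pairs were formed and counted: 0.5 kcal/mol is the median size of a difference's change, 4.3 kcal/mol that of a reaction energy's shift; in eight pairs out of ten the change is 0.9 kcal/mol or less; ranking is possible in the gas phase for 60 pairs: in the conductor-like model of acetonitrile the ranking comes out the same in 38, opposite in none, too close to call in 22; this pair was itself counted for the class.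

On a further pair from this class, the difference in the conductor-like model of acetonitrile can be put equal to the one in the gas phase, a rule that is off by 0.9 kcal/mol or less eight times out of ten; the ranking is kept in 38 of 60 ranked pairs; single reaction energies are shifted at least twice as much, 4.3 kcal/mol against 0.5 kcal/mol in the median; the 0.9 kcal/mol reflects how the differences scatter, not how accurate the continuum model is.

In this pair the difference changes by 0.3 kcal/mol, within the rule's 0.9 kcal/mol; the ranking is the same both times: the isopropyl member lies lower in the gas phase and in the conductor-like model of acetonitrile.

How often such an estimate holds was counted on some computed cases of the class; for further cases it may hold less often.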